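`C[C:5]#[N+:1][S-:4].CC[C:9]#[C:3]C(=O)OC`

A methyl group sits on C5 of the nitrile sulfide, and the alkyne carries an ethyl group on C9 and a methyl ester group on C3, as the reaction shows: `C[C:5]#[N+:1][S-:4].CC[C:9]#[C:3]C(=O)OC>>CC[c:9]1[c:5](C)[n:1][s:4][c:3]1C(=O)OC`. The step drawn here, read from left to right, is a 1,3-dipolar cycloaddition of a nitrile sulfide to an alkyne. In the nitrile sulfide `C[C:5]#[N+:1][S-:4]`, the atoms C5, N1 and S4 stand in a chain, with C5 and S4 at its two ends and N1 in the middle. C5 is triply bonded to N1 and carries the methyl group as its one substituent. N1 bears a formal positive charge and S4 a formal negative charge, and S4 has no substituent beyond N1. In the alkyne `CC[C:9]#[C:3]C(=O)OC`, C9 and C3 are joined by a triple bond, and neither carbon bears a hydrogen. C9 is bonded to the methylene end of the ethyl group; C3 is bonded to the carbonyl carbon of the ester, whose single-bonded oxygen carries the methyl group. The labels pair the ends of the two molecules: C5 with C9, and S4 with C3. Two bonds form: C5-C9 joins two carbon atoms, and S4-C3 joins sulfur to carbon. N1 takes part in neither new bond. C5-N1 and C9-C3, both drawn as triple bonds in the reactants, become bonds of the new ring. That ring, in the product `CC[c:9]1[c:5](C)[n:1][s:4][c:3]1C(=O)OC`, is a five-membered isothiazole ring of C9, C5, N1, S4 and C3; C9 keeps the ethyl group, C5 the methyl group and C3 the ester group, S4 now stands bonded to both N1 and C3, and the ring as drawn is neutral. Barriers from the separated molecules, in electronic energy, in the gas phase, on geometries optimised at B3LYP-D3(BJ)/def2-SVP. From B3LYP-D3(BJ)/def2-SVP to ωB97M-V/def2-TZVP this step's barrier goes from 7.2 kcal/mol to 12.0 kcal/mol: by +4.8 kcal/mol. Its class, 298 steps computed alike, has a median of +3.9 kcal/mol for that change, with eight of ten from +3.2 kcal/mol to +5.3 kcal/mol: this step lies inside that span. The barrier at B3LYP-D3(BJ)/def2-SVP with the class's median added came within 1.4 kcal/mol of the barrier at ωB97M-V/def2-TZVP in eight of ten or more of these steps: allow for as much on a next step of the class. Held against this step: the sum, 11.1 kcal/mol, lies 0.9 kcal/mol from the barrier at ωB97M-V/def2-TZVP, 12.0 kcal/mol: inside the allowance.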